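How high is the barrier in this step, and how near did a forecast made from the structures alone come to it?

The forecaster could see the structures, the bonds that change, the level and the medium; it could see no number of the calculation. Here is what it had in front of it: `c1cccc2cnc(C[N:7](C)[C@@H]3c4ncccc4CCC3)c(c21)CN.C[CH2:3][Br:8]>>C[N@@+:7](Cc1ncc2ccccc2c1CN)([C@H]1CCCc2cccnc21)[CH2:3]C.[Br-:8]`. The step is an SN2 attack on an alkyl halide by a tertiary amine. Let us read the drawing together, patiently. N7 is the tertiary nitrogen of the substrate and C3 is the methylene carbon of the bromoethane. N7-C3 forms and C3-Br8 breaks. In the products N7 bears a formal positive charge and Br8 stands alone as bromide.

Now take the forecaster's thinking. The forecaster reasoned that two neutral molecules give an ion pair here. It expected that only the molecule itself could stabilise that charge separation, so the transition state should be late. C3-Br8 should then be strongly stretched at the transition state. The forecaster reasoned that the three groups on N7 would discourage close approach. The methyl branch next to C3 should do the same, so N7-C3 should stay fairly long despite the late character. It thought that both effects would raise the barrier. It expected the large polarisable substrate and dispersion attraction to lower the barrier by a comparable or slightly greater amount. It judged that a simple unhindered case of this type would give the baseline, and that these opposing effects would leave the barrier near that baseline or a little under it.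

Now we turn to the calculation. Both geometries and energies come from the neural network potential OrbMol v2. The scale is gas-phase electronic energy, from the separated molecules, unless said otherwise.

Let us set the pictures side by side, beginning with the bond that breaks. The optimised structures have C3-Br8 measuring 1.96 Å in the path's first minimum and C3-Br8 at 2.55 Å at the saddle point. The forecast of 2.50 Å for C3-Br8 is 0.05 Å shorter than the calculated value.

The forming bond comes next, and the computed saddle point has an N7-C3 distance of 2.08 Å at the saddle. The forecast of 2.08 Å for N7-C3 is exactly the calculated value. In the product picture the new bond shows N7-C3 of length 1.53 Å in the path's last minimum.

Lengths are one measure, and bond orders are another. Bond orders (Wiberg) and charges stem from GFN2-xTB. The saddle point carries a bond order of 0.32 for N7-C3 in the transition state and a bond order of 0.53 for C3-Br8. Between the two partners, the substrate has given up charge at the saddle point, and the bromoethane has taken up charge at the saddle point.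

That leaves your question of height. For this step the computation finds a barrier of 35.3 kcal/mol. The blind guess of 19.0 kcal/mol for the barrier lies 16.3 kcal/mol under the calculated value. The barrier is that of a single starting conformer. The potential was fitted to ωB97M-V with def2-TZVPD.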